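The acetyl member: `CC(=O)[C:6]1=[C:7](C)[N:9](C)[C:3](=[O:4])[C:1]1=[O:5]>>CC(=O)[C:6](/[C:7](C)=[N:9]/C)=[C:1]=[O:5].[C-:3]#[O+:4]`

The methoxycarbonyl member: `COC(=O)[C:6]1=[C:7](C)[N:9](C)[C:3](=[O:4])[C:1]1=[O:5]>>COC(=O)[C:6](/[C:7](C)=[N:9]/C)=[C:1]=[O:5].[C-:3]#[O+:4]`

Taken from left to right as drawn, the one reaction is a loss of carbon monoxide from a pyrrole-2,3-dione to an imidoylketene and so is the other.

Same frame in the acetyl member and the methoxycarbonyl member: one molecule on the left-hand side, a five-membered ring with one nitrogen in it. Going round that ring: N9 is bonded to C3, which carries O4; C3 is bonded to C1, which carries O5; C1 is bonded to C6; C6 is double-bonded to C7; and C7 closes back onto N9. The right-hand side of each has two molecules, an open chain and carbon monoxide, the latter made of C3 and O4.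

Told once for both: N9-C3 breaks and C3-C1 breaks, and C3 is no longer part of the chain. N9-C7 rises to a double bond. C1-C6 rises to a double bond, which gives the ketene end C6, C1, O5. C6-C7 drops to a single bond. C3-O4 rises to a triple bond.

The one changed group is on C6: acetyl in the acetyl member, methoxycarbonyl in the methoxycarbonyl member. C6 is itself an atom whose bonds change, so on each side of both reactions the group sits directly on such an atom, with C1 and C7 as the neighbours of C6.

Reaction energies are ranked with their signs, the more negative being the lower, and not ranked at 1.0 kcal/mol or less apart; the same structures, optimised at B3LYP-D3(BJ)/def2-SVP, are used for both kinds of energy, and the harmonic frequencies come from that level; what is compared throughout is the reaction energy at B3LYP-D3(BJ)/def2-SVP in the gas phase; right-hand side less left-hand side, taken between the separate, relaxed molecules of the two sides: that is either member's reaction energy; free energy is meant at 298.15 K, with each molecule as an ideal gas at 1 atm; two product molecules have more free motion than the one reactant had, and only the free energy counts that gain of entropy.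

The acetyl member's reaction energy in electronic energy amounts to 45.1 kcal/mol, the methoxycarbonyl member's to 41.9 kcal/mol: a difference of 3.2 kcal/mol, and the methoxycarbonyl member lies lower.

In free energy the acetyl member shows a reaction energy of 28.1 kcal/mol, the methoxycarbonyl member one of 25.4 kcal/mol; the difference comes to 2.7 kcal/mol, and the lower value belongs to the methoxycarbonyl member.

Run the methoxycarbonyl member's reaction forwards and the acetyl member's backwards, on paper: the energy of that exchange is the methoxycarbonyl member's reaction energy less the acetyl member's.

As the kind of energy changes, the acetyl member's reaction energy shifts by -17.0 kcal/mol, the methoxycarbonyl member's by -16.5 kcal/mol: the difference goes from -3.2 kcal/mol to -2.7 kcal/mol, a change of 0.5 kcal/mol.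

Within the class (202 counted pairs from 139 reactions), this change of the kind of energy shifts a reaction energy by 16.5 kcal/mol and the difference within a pair by 0.4 kcal/mol, median sizes; in eight pairs out of ten the difference changes by at most 0.8 kcal/mol; 150 pairs can be ranked in electronic energy, and in free energy the ranking is unchanged in 144, reversed in none and lost, as too close, in 6; that count includes this pair.

In the case of one more pair from this class, estimate the difference in free energy by the one in electronic energy; eight times out of ten the two lie within 0.8 kcal/mol; in 144 of the 150 ranked pairs the lower member stays the same; one reaction energy alone shifts by 16.5 kcal/mol in the median, at least double the 0.4 kcal/mol of a difference; whether the harmonic treatment is right in itself, these counts do not say.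

Carried over unchanged, this pair's difference would be off by 0.5 kcal/mol, within the 0.8 kcal/mol allowed; and the methoxycarbonyl member keeps the lower reaction energy from electronic energy to free energy.

How often such an estimate holds was counted on some computed cases of the class; for further cases it may hold less often.

For steps of this kind the more reliable ωB97M-V/def2-TZVP puts the electronic reaction energy about 11 kcal/mol lower than B3LYP-D3(BJ)/def2-SVP does.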